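The question is what happens between a nitrile ylide and an alkene that bears an ester group, and how high the barrier of that step is. In `[CH:1]#[N+:6][CH2-:7]`, C1 carries one hydrogen and a triple bond to N6, N6 bears the formal positive charge, and C7, the other neighbour of N6, is a methylene carbon with the formal negative charge. In `CC[C:4](C(=O)OC)=[CH2:2]`, C2 is a bare methylene end, doubly bonded to C4, and C4 carries the two substituents, an ethyl group and a methyl ester group. The product as drawn is `CC[C@@:4]1(C(=O)OC)[CH:1]=[N:6][CH2:7][CH2:2]1`. Walking round its ring gives C4, C1, N6, C7, C2 and back to C4, so the ring has five members, with the ethyl and ester groups both still on C4. In this ring the two methylene carbons C7 and C2 are neighbours, and N6 lies between C1 and C7.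

C1-C4 forms between the hydrogen-bearing end of the ylide and the substituted alkene carbon. C7-C2 forms between the methylene end of the ylide and the methylene end of the alkene. C4-C2 drops to a single bond. C1 keeps its hydrogen and is drawn in the product with a double bond to N6, so the ring is a cyclic imine. C4 ends with four carbon neighbours, namely C1, C2, the methylene carbon of the ethyl group and the carbonyl carbon of the ester, and it is a stereocentre as drawn. Both formal charges of the ylide are gone, and every atom of the two partners stands in the product.

What remains to ask is how high the barrier of this step is. Energies are electronic, at B3LYP-D3(BJ)/def2-SVP; the barrier is counted from the complex of the two partners; each number in a solvent rests on single points at the gas-phase geometries and is set against the gas phase; 0.5 kcal/mol or less counts as about the same. The calculation gives the step a barrier of 6.8 kcal/mol in the gas phase. In the conductor-like model acetonitrile lowers the barrier by 0.5 kcal/mol and toluene lowers it by 0.2 kcal/mol: both count as about the same as in the gas phase. In SMD acetonitrile lowers the barrier by 0.2 kcal/mol and toluene lowers it by 0.5 kcal/mol: both count as about the same as in the gas phase. For each solvent the two continuum models, the conductor-like one and SMD, give barriers within 0.5 kcal/mol of each other. Charges are IAO charges. The labelled atoms are C1, N6 and C7 of the ylide and C2 and C4 of the alkene; at them C1-C4 and C7-C2 form and C4-C2 drops to a single bond. The labelled atoms bear 0.11 e less charge, whatever its sign, at the transition state than at the reactant end of the path. Take 100 steps computed alike whose labelled atoms bear over 0.10 e less charge, signs aside, at the transition state: acetonitrile in the conductor-like model lowers the barrier in 31 of them, leaves it about the same in 38 and raises it in 31; this step is among the 38 with about the same barrier; in SMD acetonitrile leaves this step's barrier about the same.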